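Which bonds have to be made and broken when the two molecules on the left join in `[CH:8]#[N+:9][CH2-:7].CC[C:1](C(=O)OC)=[CH2:3]>>CC[C@@:1]1(C(=O)OC)[CH:8]=[N:9][CH2:7][CH2:3]1`?

The bonds to be made are C8-C1 and C7-C3, and the list of bonds to be broken outright is empty. As drawn, from left to right, this step is a 1,3-dipolar cycloaddition of a nitrile ylide to an alkene.

Take the left side one molecule at a time. The nitrile ylide `[CH:8]#[N+:9][CH2-:7]` is a chain of three heavy atoms: C8 carries one hydrogen and a triple bond to N9, N9 has a formal positive charge, and C7 carries two hydrogens and a formal negative charge. The alkene `[CH2:3]=[C:1](CC)C(=O)OC` has its double bond between C1 and C3. C3 is a methylene end with two hydrogens, and C1 carries an ethyl group and a methyl ester group.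

On the right stands one molecule with no formal charges, `CC[C@@:1]1(C(=O)OC)[CH:8]=[N:9][CH2:7][CH2:3]1`, built on a five-membered ring of four carbons and one nitrogen. Read round the ring, its atoms are C1, C8, N9, C7 and C3. C1-C3 drops to a single bond, and C8 is tied to N9 by a double bond on this side. C1 now has four carbon neighbours: the ethyl group, the ester carbon, C8 and C3. The drawing gives C1 a defined configuration.

The energies are electronic, in the gas phase; one set of geometries, optimised at B3LYP-D3(BJ)/def2-SVP, serves both levels; by reaction energy is meant the difference between the separate, relaxed molecules of the two sides. This step's reaction energy reads -71.2 kcal/mol at M06-2X/def2-TZVP and -75.0 kcal/mol at ωB97M-V/def2-TZVP; the shift is -3.8 kcal/mol. Over 262 counted steps of this class, the median shift is -3.8 kcal/mol, with eight of ten between -4.3 kcal/mol and -3.4 kcal/mol; among those counted, this step lies inside that span. On a further step of the class, take 3.8 kcal/mol off the value at M06-2X/def2-TZVP, and the result estimates that step's reaction energy at ωB97M-V/def2-TZVP, with a margin of 0.5 kcal/mol, that span's farthest reach from its median; such a margin covers the move from one level to the other and says nothing of the error left at the second. On this step -71.2 kcal/mol less 3.8 kcal/mol gives -75.0 kcal/mol, which is the value computed at ωB97M-V/def2-TZVP to the tenth.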